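A: Bonds first. Here is the step on a cobalt hydride complex: `[CoH:5]<-1(<-[C-]#[O+])(<-[C-:1]#[O+])(<-[CH2:3]=[CH:4]1OC(=O)N1c2cccc(c2C(=O)C[C@@H]1C=C)C)<-[P:6](C)(C)c1ccccc1>>[Co:5]([C@@H:4](OC(N1c2cccc(c2C(=O)C[C@@H]1C=C)C)=O)[CH3:3])(<-[P:6](c1ccccc1)(C)C)(<-[C-:1]#[O+])<-[C-]#[O+]`. Which bonds form and which break?

B: C3-H5 forms, and Co5-H5 and Co5-C3 pass into an agostic contact.

A: What kind of step is that?

B: The drawing shows an insertion of an alkene into a cobalt-hydrogen bond that gives the branched alkyl.

A: What sits on the metal?

B: In the starting complex Co5 bears dimethylphenylphosphine and two carbon monoxide ligands. The hydride H5 sits there too, and the alkene C3-C4 holds the metal side-on. C4 carries the oxygen of a carbamate, whose nitrogen belongs to a dihydroquinolinone with a vinyl group and a methyl group.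

A: Which spin state applies?

B: All three points were treated with paired spins, as a singlet. Behind the energies and coordinates stands OrbMol v2, which is a neural network potential; OrbMol v2 imitates ωB97M-V/def2-TZVPD, and a small network trained at that level on similar steps corrected energies and geometries alike.

A: The drawing leaves the shape open. How does the alkene lie on its way to the hydride?

B: At the start the alkene lies across the line from Co5 to H5, and at the saddle point it is still partly turned.

A: And does the phosphine move around the metal?

B: At the start P6 stands beside H5 on Co5, and at the end it still stands beside H5.

A: How does the departing Co5-H5 behave?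

B: Co5-H5 is 1.47 Å in the reactant form, 1.48 Å at the transition state and 1.78 Å in the product form. Co5-C3 runs from 2.02 Å in the reactant form to 2.06 Å at the saddle and to 2.22 Å in the product form.

A: How far along is the new bond at the saddle?

B: C3-H5 is 1.59 Å in the transition structure and 1.15 Å in the product form. The angle Co5-H5-C3 is 84° at the saddle.

A: What happens to the alkene and to the alkyl carbon on cobalt?

B: C4-C3 moves from 1.40 Å in the reactant form to 1.42 Å at the transition state and to 1.49 Å in the product form. Co5-C4 is 1.97 Å at the saddle and 1.92 Å in the product form.

A: Does the carbonyl on the metal respond?

B: Co5-C1 is 1.81 Å in the reactant form, 1.79 Å in the transition structure and 1.76 Å in the product form.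

A: Is the new alkyl group still attached anywhere else at the end?

B: At the end H5 and C3 are held by Co5 in an agostic contact that is not drawn.

A: What about the energies?

B: Energies are gas-phase electronic energy, counted from the starting form. The path crosses a saddle point 14.3 kcal/mol above the start. One initial conformer lies behind the barrier. The step ends 1.7 kcal/mol above its start. Zero-point energy is missing from the electronic energies, and a hydrogen moves in this step.

A: What stays outside this picture?

B: Forms with the ligands rearranged were not computed. No other reactive group of the molecule was examined. Only this step of the cycle was computed. The drawing fixed which carbon ends on cobalt, and the calculation did not choose it.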